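Notes to self on the step `COc1ccc([C:2]#[N+:8][CH2-:1])cc1.C[CH:3]=[CH2:9]>>COc1ccc([C:2]2=[N:8][CH2:1][CH2:9][C@@H:3]2C)cc1`. Start with what sits where. In `COc1ccc([C:2]#[N+:8][CH2-:1])cc1` the carbon C2 carries the methoxyphenyl ring and is joined to N8, which bears the formal positive charge. On the other side of N8 sits C1, a methylene end with the formal negative charge and only hydrogens on it. In `C[CH:3]=[CH2:9]` the alkene carbon C3 carries the methyl group, while C9 is the unsubstituted methylene end.

Reading across to `COc1ccc([C:2]2=[N:8][CH2:1][CH2:9][C@@H:3]2C)cc1`: C2-C3 forms and C1-C9 forms, so the aryl-bearing carbon ends up next to the methyl-bearing carbon. Counting the atoms as drawn, C2, N8, C1, C9 and C3 make a five-membered ring in this molecule. C3-C9 drops to a single bond, and C2-N8 drops from a triple to a double bond. C3 becomes a stereocentre, and both formal charges are gone.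

That is all the drawings say. The open questions are about energy. How high is the barrier for this step? How does that number depend on the level named beside it? And what about the reaction energy?

Convention for everything below: the level is B3LYP-D3(BJ)/def2-SVP in the gas phase and the energies are given in electronic energy, unless something else is named; a barrier is counted from the separated molecules. The saddle point and the minima on both sides were optimised there, and the other levels are single points on those geometries.

Shifts come before the barriers themselves, taking the level that shares its name stem with the geometry's own, then the other one. For this saddle point, set against B3LYP-D3(BJ)/def2-SVP, B3LYP/6-31G(d)//B3LYP-D3(BJ)/def2-SVP raises the barrier, counted from the separated molecules, by 5.5 kcal/mol, both in electronic energy in the gas phase. Next level: set against B3LYP-D3(BJ)/def2-SVP, ωB97X-D/6-311+G(d,p)//B3LYP-D3(BJ)/def2-SVP raises the barrier, counted from the separated molecules, by 2.9 kcal/mol, both in electronic energy in the gas phase.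

Now the barriers, same order. At the geometry's own level the calculation finds a barrier of 4.3 kcal/mol in electronic energy above the separated molecules at B3LYP-D3(BJ)/def2-SVP in the gas phase. The single point that comes next has a barrier of 9.8 kcal/mol in electronic energy above the separated molecules at B3LYP/6-31G(d)//B3LYP-D3(BJ)/def2-SVP in the gas phase. The remaining single point yields a barrier of 7.2 kcal/mol in electronic energy above the separated molecules at ωB97X-D/6-311+G(d,p)//B3LYP-D3(BJ)/def2-SVP in the gas phase.

Reaction energies, kept apart from the barriers. On the optimised minima there is a reaction energy in electronic energy between the separate, relaxed molecules of the two sides at B3LYP-D3(BJ)/def2-SVP in the gas phase that comes to -70.7 kcal/mol. Then comes a reaction energy in electronic energy between the separate, relaxed molecules of the two sides at B3LYP/6-31G(d)//B3LYP-D3(BJ)/def2-SVP in the gas phase that comes to -66.8 kcal/mol. To close the set, the computed value is a reaction energy in electronic energy between the separate, relaxed molecules of the two sides at ωB97X-D/6-311+G(d,p)//B3LYP-D3(BJ)/def2-SVP in the gas phase that comes to -77.2 kcal/mol.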